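`C1CC1[C:4]([CH:8]=[CH2:1])=[CH2:9].N#C[C:6]#[C:7]C#N`

Two new bonds have to be made: C1-C6 forms and C9-C7 forms, and no bond is broken outright. The four-carbon chain C1, C8, C4, C9 belongs to `C1CC1[C:4]([CH:8]=[CH2:1])=[CH2:9]`, where C4 carries a cyclopropyl group. C6 and C7 are the two central carbons of `N#C[C:6]#[C:7]C#N`, each of them bearing a cyano group.

What happens to the multiple bonds in between? In the drawn structures C1-C8 drops to a single bond and C4-C9 drops to a single bond, while C8-C4 rises to a double bond. The triple bond C6-C7 is left as a double bond in the product `N#C[C:6]1=[C:7](C#N)[CH2:9][C:4](C2CC2)=[CH:8][CH2:1]1`. The cyclopropyl group and the two cyano groups pass through the step as they are drawn.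

What shape does the saddle point take? The reacting atoms C1, C8, C4, C9, C7 and C6 form a ring of six atoms there. The saddle point and the minima on both sides of it were optimised at B3LYP-D3(BJ)/def2-SVP in the gas phase, and every other level named below is a single point on those structures.

How high is the barrier, and how does its value differ from one level to the next? A convention comes before any energy: unless something else is named, an energy here is an electronic energy at B3LYP-D3(BJ)/def2-SVP in the gas phase, and a barrier is counted from the separated molecules.

For the climb from the two separate molecules to the saddle point, the barrier in electronic energy above the separated molecules in the gas phase, always with the saddle point and the minima on both sides as optimised at B3LYP-D3(BJ)/def2-SVP, comes to 8.8 kcal/mol at B3LYP-D3(BJ)/def2-SVP, 15.9 kcal/mol at B3LYP/6-31G(d), 12.6 kcal/mol at M06-2X/6-311+G(d,p), 11.3 kcal/mol at M06-2X/6-31G(d), 13.6 kcal/mol at M06-2X/def2-TZVP and 7.1 kcal/mol at PBE0-D3(BJ)/def2-SVP.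

What does each level give for the energy of the whole reaction? The geometry's own level yields a reaction energy in electronic energy between the separate, relaxed molecules of the two sides at B3LYP-D3(BJ)/def2-SVP in the gas phase that comes to -68.9 kcal/mol. Next stands a reaction energy in electronic energy between the separate, relaxed molecules of the two sides at B3LYP/6-31G(d)//B3LYP-D3(BJ)/def2-SVP in the gas phase that comes to -62.4 kcal/mol. Then there is a reaction energy in electronic energy between the separate, relaxed molecules of the two sides at M06-2X/6-31G(d)//B3LYP-D3(BJ)/def2-SVP in the gas phase that comes to -74.0 kcal/mol. With the next basis set the calculation finds a reaction energy in electronic energy between the separate, relaxed molecules of the two sides at M06-2X/6-311+G(d,p)//B3LYP-D3(BJ)/def2-SVP in the gas phase that comes to -70.1 kcal/mol. The third single point of this family has a reaction energy in electronic energy between the separate, relaxed molecules of the two sides at M06-2X/def2-TZVP//B3LYP-D3(BJ)/def2-SVP in the gas phase that comes to -69.0 kcal/mol. The remaining level returns a reaction energy in electronic energy between the separate, relaxed molecules of the two sides at PBE0-D3(BJ)/def2-SVP//B3LYP-D3(BJ)/def2-SVP in the gas phase that comes to -80.2 kcal/mol.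

How does each barrier stand against that of the geometry's own level? The levels come in the same order as for the reaction energies. In electronic energy in the gas phase, the change from B3LYP-D3(BJ)/def2-SVP to B3LYP/6-31G(d)//B3LYP-D3(BJ)/def2-SVP raises the barrier, counted from the separated molecules, by 7.1 kcal/mol. In electronic energy in the gas phase, the change from B3LYP-D3(BJ)/def2-SVP to M06-2X/6-31G(d)//B3LYP-D3(BJ)/def2-SVP raises the barrier, counted from the separated molecules, by 2.5 kcal/mol. In electronic energy in the gas phase, the change from B3LYP-D3(BJ)/def2-SVP to M06-2X/6-311+G(d,p)//B3LYP-D3(BJ)/def2-SVP raises the barrier, counted from the separated molecules, by 3.9 kcal/mol. In electronic energy in the gas phase, the change from B3LYP-D3(BJ)/def2-SVP to M06-2X/def2-TZVP//B3LYP-D3(BJ)/def2-SVP raises the barrier, counted from the separated molecules, by 4.9 kcal/mol. In electronic energy in the gas phase, the change from B3LYP-D3(BJ)/def2-SVP to PBE0-D3(BJ)/def2-SVP//B3LYP-D3(BJ)/def2-SVP lowers the barrier, counted from the separated molecules, by 1.6 kcal/mol.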